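Student: In `CC(C)C(=O)C(N)(O)O`, how does one step manage to give `NC(=O)O` and `CC(C)=CO`?

Tutor: Let us stand at the reactant end of the path, with every bond still as drawn, and read the labelled structure `C[CH:8](C)[C:2](=[O:3])[C:1](N)(O)[OH:9]`. C2 is the carbonyl carbon, doubly bonded to O3. On one side it holds C8, which carries two methyl groups and the hydrogen H8. On the other side it holds C1, which bears an amino group and two hydroxyl groups; one of these is O9 with its hydrogen H9.

Now compare with the labelled products, `N[C:1](O)=[O:9]` and `C[C:8](C)=[CH:2][OH:3]`. H8 ends up on C2, so C8-H8 breaks and C2-H8 forms. H9 ends up on O3, so O9-H9 breaks and O3-H9 forms. The two fragments part, so C1-C2 breaks. As drawn, C1-O9 rises to a double bond, C8-C2 rises to a double bond, and C2-O3 drops to a single bond.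

That leaves questions which the drawings alone do not settle. Do the two hydrogens travel at once, or one after the other? Where on the path does the transition state lie? How high is it?

Two conventions are needed for what comes next. On the bonds, the charges are IAO charges and the bond orders are of Wiberg's kind, in the IAO basis. On the energies, what follows is electronic energy at B3LYP-D3(BJ)/def2-SVP in the gas phase wherever nothing else is named, with each barrier counted from the minimum at the reactant end of the path.

Begin with the top of the path: the transition state lies at 48% of the stretch of the path in which the bonds change. Look there at H8 between its two carbons, at H9 between its two oxygens, and at the link between the fragments: at 48% of the stretch of the path in which the bonds change the electronic energy at B3LYP-D3(BJ)/def2-SVP in the gas phase is 60.6 kcal/mol above the minimum at the reactant end of the path, with O3-H9 at 1.57 Å (bond order 0.20), C2-H8 at 1.15 Å (0.75), O9-H9 at 1.03 Å (0.67), C1-C2 at 1.66 Å (0.75), C8-H8 at 1.91 Å (0.14).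

For the height, the path itself shows a barrier in electronic energy above the minimum at the reactant end of the path at B3LYP-D3(BJ)/def2-SVP in the gas phase that comes to 60.6 kcal/mol. A second energy on the same geometries yields a barrier in electronic energy above the minimum at the reactant end of the path at ωB97M-V/def2-TZVP//B3LYP-D3(BJ)/def2-SVP in the gas phase that comes to 63.5 kcal/mol.

Student: And beyond the top, which atoms do I watch?

Tutor: Keep your eye on H9 and on the carbon-carbon link to C1, and check where H8 now stands: at 76% of the stretch of the path in which the bonds change the electronic energy at B3LYP-D3(BJ)/def2-SVP in the gas phase is 54.6 kcal/mol above the minimum at the reactant end of the path, with O3-H9 at 1.21 Å (bond order 0.47), C2-H8 at 1.11 Å (0.85), O9-H9 at 1.24 Å (0.40), C1-C2 at 1.88 Å (0.44), C8-H8 at 2.05 Å (0.04).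

Student: Then what is the sequence of the two hydrogen transfers?

Tutor: Take each hydrogen's pair of bonds in turn. For H8, along the path C8-H8 and C2-H8 change together. For H9, along the path O3-H9 and O9-H9 change together. Between the two transfers, along the path C2-H8 changes before O3-H9. As for the parting of the fragments, along the path C8-H8 changes before C1-C2.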